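The groups on and next to the reacting atoms can be read off the structures as drawn: `[CH2:3]=[CH:2][CH:7]=[O:5].C1C[CH:1]=[CH:6]1>>C1C[C@H:1]2[O:5][CH:7]=[CH:2][CH2:3][C@@H:6]12`. As drawn, from left to right, this step is a hetero-Diels-Alder reaction of a heterodiene with an alkene. The heterodiene, `[CH2:3]=[CH:2][CH:7]=[O:5]`, is propenal. C3 is a terminal methylene carbon doubly bonded to C2; C2 bears one hydrogen and is bonded to the aldehyde carbon C7; and C7 bears one hydrogen and the doubly bonded oxygen O5. Along this open chain of four atoms, every substituent is a hydrogen. The alkene, `C1C[CH:1]=[CH:6]1`, is cyclobutene. C1 and C6 are the two doubly bonded carbons of a four-membered ring. Each bears one hydrogen and is bonded to one of the two ring methylene groups, and these two methylene groups are bonded to each other. Neither alkene carbon carries a substituent outside the ring.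

Two bonds form. C3-C6 forms between the methylene end of the heterodiene and one alkene carbon, and O5-C1 forms between the oxygen end and the other alkene carbon. Within the heterodiene, C3-C2 drops to a single bond, C7-O5 drops to a single bond, and C2-C7 rises to a double bond. Within the alkene, C6-C1 drops to a single bond. At the saddle point the reacting atoms form a ring of six atoms, and the transition state is endo.

The product, `C1C[C@H:1]2[O:5][CH:7]=[CH:2][CH2:3][C@@H:6]12`, holds a new ring of six atoms that contains O5 and shares two carbons with the original four-membered ring, now saturated. C1 now bears O5, and C6 now bears C3.

Both barriers are electronic energies in the gas phase, counted from the separated molecules, on geometries from B3LYP-D3(BJ)/def2-SVP. This step's barrier reads 19.6 kcal/mol at M06-2X/def2-TZVP and 20.1 kcal/mol at ωB97M-V/def2-TZVP, a move by +0.5 kcal/mol. That move has a median of +0.4 kcal/mol in its class (153 steps computed alike) and runs from 0.0 kcal/mol to +0.8 kcal/mol in eight of ten: this step lies inside that span. The class's median move, +0.4 kcal/mol, is small: what counts on a next step of this class computed alike is the allowance: the barrier at M06-2X/def2-TZVP with the median added came within 0.4 kcal/mol of the barrier at ωB97M-V/def2-TZVP in eight of ten or more of these steps. For this step the sum is 20.0 kcal/mol and the barrier at ωB97M-V/def2-TZVP 20.1 kcal/mol: 0.1 kcal/mol apart, within the allowance; with nothing added the two barriers lie 0.5 kcal/mol apart; this step is one of the 153 steps counted.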